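In `CC(C)/[CH:9]=[S+:2]/[O-:1].C/[CH:7]=[CH:8]/C(F)(F)F>>CC(C)[C@@H:9]1[S:2][O:1][C@H:8](C(F)(F)F)[C@H:7]1C`, two bonds have to be made, C9-C7 and O1-C8, and the drawing has none to break. As drawn, from left to right, this step is a 1,3-dipolar cycloaddition of a sulfine (a thiocarbonyl oxide) to an alkene. This sulfine has two forms, and this step starts from the one with the larger group on carbon across from the oxygen; its barrier and reaction energy count from that form alone.

What are the two molecules? The sulfine `CC(C)/[CH:9]=[S+:2]/[O-:1]` has a double bond C9-S2, a formal positive charge on S2 and a formal negative charge on O1, which is bonded to S2. C9 carries an isopropyl group and one hydrogen. The alkene `C/[CH:7]=[CH:8]/C(F)(F)F` has its double bond between C7 and C8. C7 carries a methyl group, C8 a trifluoromethyl group, and each carries one hydrogen; the two groups are drawn trans.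

What becomes of the double bonds? C9-S2 drops to a single bond, and C7-C8 drops to a single bond.

What does the product look like? `CC(C)[C@@H:9]1[S:2][O:1][C@H:8](C(F)(F)F)[C@H:7]1C` is a saturated ring of five atoms, running S2, O1, C8, C7, C9, and it carries no formal charge. C9, C8 and C7 are all drawn as stereocentres.

What shape has the saddle point? The reacting atoms there form a ring of five atoms, exo with methyl as the reference group.

The level is B3LYP-D3(BJ)/def2-SVP throughout, and the kind of energy is electronic; barriers are heights above the separated molecules; every structure stays as optimised in the gas phase; a solvent model changes the energy alone. For this step the calculation gives a barrier of 10.5 kcal/mol in the gas phase and of 11.6 kcal/mol in a conductor-like polarizable continuum model of toluene; the shift with the change of medium is +1.1 kcal/mol. Looking at all 492 counted steps of this class, the median shift of the barrier is +1.3 kcal/mol; eight of ten lie between +0.7 kcal/mol and +1.9 kcal/mol; this step, itself counted, lies within that span. As for a further step of this class, to get the barrier in the conductor-like model of toluene, add 1.3 kcal/mol to the one in the gas phase; the margin that goes with the estimate is 0.6 kcal/mol (so far does the span reach from its median); the margin speaks of the shift alone and leaves open whether the continuum model is right. For the step at hand, 10.5 kcal/mol plus 1.3 kcal/mol gives 11.8 kcal/mol, while the conductor-like model of toluene gives 11.6 kcal/mol, a distance of 0.2 kcal/mol, inside the margin; the barrier in the gas phase, left as it is, lies 1.1 kcal/mol from the value computed in the conductor-like model of toluene. Oxidised sulfur needs a larger basis than def2-SVP. With the geometries unchanged, a better level, ωB97M-V/def2-TZVP, gives this step a gas-phase barrier of 22.4 kcal/mol.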